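`CC[C:1]1=[CH:3][CH:4]=[CH:5]C1.FC[CH:2]=[O:6]`

Notes to self, so I can rebuild this one from the drawing. The ethyl group sits on C1, one end of the four-carbon diene run C1, C3, C4, C5 in a five-membered ring, and a ring methylene links C1 to C5. On the other partner, the fluoromethyl group sits on the aldehyde carbon C2, which is double-bonded to O6. The reactants are `CCC1=CC=CC1` and `O=CCF`, and the full labelled step is `CC[C:1]1=[CH:3][CH:4]=[CH:5]C1.FC[CH:2]=[O:6]>>CC[C@@:1]12C[C@@H:5]([CH:4]=[CH:3]1)[C@H:2](CF)[O:6]2`.

The step drawn here, read from left to right, is a hetero-Diels-Alder reaction of a diene with a heterodienophile.

Two bonds form, C5-C2 and C1-O6. C2-O6 drops to a single bond, C3-C1 and C5-C4 each drop to a single bond, and C4-C3 rises to a double bond. The product is a bridged bicyclic ether, with C1 bonded to O6 and still carrying the ethyl group. The transition state is exo, and its reacting atoms form a ring of six atoms.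

The forecaster reasoned that a carbonyl would be a poor partner for a neutral diene, on the mistaken premise that its two new bonds would recover less energy than two new carbon-carbon bonds (they are about as strong, and the real cost is losing the strong carbonyl π bond). It argued that the orbital match with an aldehyde would be mediocre. The fluoromethyl group should help the addition slightly. The ring would lock the diene in its reactive shape, and that should keep the penalty at the transition state down. The forecaster expected a real barrier for this uncatalysed addition. It also expected an exothermic reaction, tempered by the bicyclic frame and the new carbon-oxygen bond, which on the same mistaken premise it took to be weak.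

Now the energies. The level is ωB97M-V/def2-TZVP//B3LYP-D3(BJ)/def2-SVP in the gas phase, the energies are given in electronic energy and a barrier is counted from the separated molecules, unless something else is named. The saddle point comes out at a 15.0 kcal/mol barrier at ωB97M-V/def2-TZVP//B3LYP-D3(BJ)/def2-SVP in the gas phase, in electronic energy, above the separated molecules. On the height of the climb, the blind forecast of 27.0 kcal/mol for the barrier in electronic energy above the separated molecules at ωB97M-V/def2-TZVP//B3LYP-D3(BJ)/def2-SVP in the gas phase lies 12.0 kcal/mol over the calculated value.

Next I change only the method. With the saddle point and the minima on both sides kept as optimised at B3LYP-D3(BJ)/def2-SVP, the barrier in electronic energy above the separated molecules in the gas phase comes to 10.7 kcal/mol at B3LYP-D3(BJ)/def2-SVP, 16.7 kcal/mol at B3LYP/6-31G(d), 14.8 kcal/mol at B3LYP-D3(BJ)/def2-TZVP, 8.2 kcal/mol at PBE0-D3(BJ)/def2-SVP and 15.0 kcal/mol at ωB97M-V/def2-TZVP. Going through them one at a time, with B3LYP-D3(BJ)/def2-SVP as the reference, B3LYP/6-31G(d)//B3LYP-D3(BJ)/def2-SVP gives a barrier, counted from the separated molecules, that is 6.0 kcal/mol higher, in electronic energy in the gas phase. Then, with B3LYP-D3(BJ)/def2-SVP as the reference, B3LYP-D3(BJ)/def2-TZVP//B3LYP-D3(BJ)/def2-SVP gives a barrier, counted from the separated molecules, that is 4.1 kcal/mol higher, in electronic energy in the gas phase. And with B3LYP-D3(BJ)/def2-SVP as the reference, PBE0-D3(BJ)/def2-SVP//B3LYP-D3(BJ)/def2-SVP gives a barrier, counted from the separated molecules, that is 2.5 kcal/mol lower, in electronic energy in the gas phase.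

Now where the step leads. The step ends at a reaction energy of -17.0 kcal/mol at ωB97M-V/def2-TZVP//B3LYP-D3(BJ)/def2-SVP in the gas phase, in electronic energy, between the separate, relaxed molecules of the two sides. The blind forecast of -12.0 kcal/mol for the reaction energy in electronic energy between the separate, relaxed molecules of the two sides at ωB97M-V/def2-TZVP//B3LYP-D3(BJ)/def2-SVP in the gas phase lies 5.0 kcal/mol over the calculated value. The calculation gives a reaction energy of -10.7 kcal/mol at ωB97M-V/def2-TZVP//B3LYP-D3(BJ)/def2-SVP in the gas phase, in electronic energy, between the minima at the two ends of the path. The geometry's own level gives a reaction energy of -5.7 kcal/mol at B3LYP-D3(BJ)/def2-SVP in the gas phase, in electronic energy, between the minima at the two ends of the path.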